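Which bonds have to be made and which broken in `C=C[N:4]=[N+:3]=[N-:7].CC(C)[C:2]#[C:1]C>>C=C[n:4]1[n:3][n:7][c:2](C(C)C)[c:1]1C`? Two bonds form: N4-C1 and N7-C2. No bond is drawn as broken outright, and C1-C2 and N3-N7 stay as members of the new ring. N4 carries the vinyl group and stands at one end of the azide chain, N3 is its centre, and N7 is the other end. C1 bears the methyl group and C2 the isopropyl group. The product has a five-membered ring of N4, N3, N7, C2 and C1.

The step drawn here, read from left to right, is a 1,3-dipolar cycloaddition of an azide to an alkyne.

Where does the geometry come from? The saddle point and the minima on both sides were optimised at B3LYP-D3(BJ)/def2-SVP in the gas phase, and every other level is a single point on those geometries. What does each of those levels do to the barrier, and how high is it at each one? Unless something else is named, barriers are counted from the separated molecules and given in electronic energy, in the gas phase, at B3LYP-D3(BJ)/def2-SVP.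

What does a change of the basis set alone do, with the functional kept? In the calculation, in electronic energy in the gas phase, the change from B3LYP-D3(BJ)/def2-SVP to B3LYP-D3(BJ)/6-31G(d)//B3LYP-D3(BJ)/def2-SVP lowers the barrier, counted from the separated molecules, by 1.1 kcal/mol.

What if the basis set is kept and the functional is exchanged? Here, in electronic energy in the gas phase, the change from B3LYP-D3(BJ)/def2-SVP to ωB97X-D/def2-SVP//B3LYP-D3(BJ)/def2-SVP raises the barrier, counted from the separated molecules, by 4.7 kcal/mol.

Two levels exchange both the functional and the basis set. For one of them, in electronic energy in the gas phase, the change from B3LYP-D3(BJ)/def2-SVP to ωB97M-V/def2-TZVP//B3LYP-D3(BJ)/def2-SVP raises the barrier, counted from the separated molecules, by 6.5 kcal/mol. For the other, in electronic energy in the gas phase, the change from B3LYP-D3(BJ)/def2-SVP to M06-2X/6-311+G(d,p)//B3LYP-D3(BJ)/def2-SVP raises the barrier, counted from the separated molecules, by 6.6 kcal/mol.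

How high, then, is the barrier itself at each level? The reference is a 14.4 kcal/mol barrier in electronic energy above the separated molecules at B3LYP-D3(BJ)/def2-SVP in the gas phase. The exchanged basis set brings a 13.3 kcal/mol barrier in electronic energy above the separated molecules at B3LYP-D3(BJ)/6-31G(d)//B3LYP-D3(BJ)/def2-SVP in the gas phase. The exchanged functional brings a 19.1 kcal/mol barrier in electronic energy above the separated molecules at ωB97X-D/def2-SVP//B3LYP-D3(BJ)/def2-SVP in the gas phase. Of the two levels that exchange both, one has a 20.9 kcal/mol barrier in electronic energy above the separated molecules at ωB97M-V/def2-TZVP//B3LYP-D3(BJ)/def2-SVP in the gas phase. The other has a 21.0 kcal/mol barrier in electronic energy above the separated molecules at M06-2X/6-311+G(d,p)//B3LYP-D3(BJ)/def2-SVP in the gas phase.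

What separates the two ends of the step, the two molecules on the left and the ring on the right? The reference here is a reaction energy of -70.5 kcal/mol in electronic energy between the separate, relaxed molecules of the two sides at B3LYP-D3(BJ)/def2-SVP in the gas phase. In the same order of levels, the calculation next has a reaction energy of -71.9 kcal/mol in electronic energy between the separate, relaxed molecules of the two sides at B3LYP-D3(BJ)/6-31G(d)//B3LYP-D3(BJ)/def2-SVP in the gas phase. Then comes a reaction energy of -77.2 kcal/mol in electronic energy between the separate, relaxed molecules of the two sides at ωB97X-D/def2-SVP//B3LYP-D3(BJ)/def2-SVP in the gas phase. After that stands a reaction energy of -71.0 kcal/mol in electronic energy between the separate, relaxed molecules of the two sides at ωB97M-V/def2-TZVP//B3LYP-D3(BJ)/def2-SVP in the gas phase. The list closes with a reaction energy of -70.0 kcal/mol in electronic energy between the separate, relaxed molecules of the two sides at M06-2X/6-311+G(d,p)//B3LYP-D3(BJ)/def2-SVP in the gas phase.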